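Given `[CH2:3]=[NH+:1][CH2-:9].CS[C:4]#[CH:5]>>CS[C:4]1=[CH:5][CH2:3][NH:1][CH2:9]1`, how high is the barrier, and what does the transition state look like?

The forecaster thought at once that the end carbons C3 and C9 of the nitrogen unit would add across the triple bond in one go. Let us read the drawing with that thought in mind. N1 stands between C3 and C9, C4 carries the sulfur with its methyl group, and C5 carries one hydrogen. C3-C5 and C9-C4 are the two new bonds, and with them a five-membered ring closes. In the product C3-N1 drops to a single bond, and a double bond remains between C4 and C5.

The step drawn here, read from left to right, is a 1,3-dipolar cycloaddition of an azomethine ylide to an alkyne.

Partner A is `[CH2:3]=[NH+:1][CH2-:9]`, which bears N1, C3 and C9, and partner B is `[CH:5]#[C:4]SC`, which bears C4 and C5.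

Now follow the forecaster's reasoning, because each of its guesses comes from the structures alone. The forecaster reasoned that partner A would have a very small gap between its filled and empty frontier orbitals. It judged that this bare dipole would be among the most reactive one can draw, and that its intrinsic barrier should be low. Partner B was thought to be the less eager of the two. To the forecaster, the sulfur lone pair would push electron density onto C5 and leave C4 the poorer end of the alkyne. It reasoned that orbital matching should favour one new bond running ahead of the other. The forecaster expected C3-C5 to be the advanced one because that bond would stay clear of the methylthio group and C4 could best carry the lagging charge. It expected C3-C5 to be the shorter of the two and C9-C4 clearly longer, with both still well beyond single-bond lengths. The forecaster argued that turning a pi bond and a delocalized ylide into two new sigma bonds should release a great deal of energy. It concluded that the transition state should be early, looking more like the separated partners than the product. It also concluded that the barrier above the complex of the partners should be low.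

Now we can turn to the energies, and one convention comes along with them: unless something else is named, barriers are counted from the complex of the two partners and given in electronic energy, in the gas phase, at PBE0-D3(BJ)/def2-TZVP//B3LYP-D3(BJ)/def2-SVP. Take the two ends of the path, where the calculation gives a -87.3 kcal/mol reaction energy in electronic energy between the minima at the two ends of the path at PBE0-D3(BJ)/def2-TZVP//B3LYP-D3(BJ)/def2-SVP in the gas phase. Along the way, the path has a single stage, and the saddle point has a single imaginary frequency of 222i cm-1. Between the two ends stands a 0.4 kcal/mol barrier in electronic energy above the complex of the two partners at PBE0-D3(BJ)/def2-TZVP//B3LYP-D3(BJ)/def2-SVP in the gas phase. The blind forecast of 7.0 kcal/mol for the barrier in electronic energy above the complex of the two partners at PBE0-D3(BJ)/def2-TZVP//B3LYP-D3(BJ)/def2-SVP in the gas phase was 6.6 kcal/mol too high.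

Next, look at the geometry of the saddle point. The optimised structure has a C3-C5 distance of 2.51 Å at the transition state. The forecast of 2.25 Å for C3-C5 was 0.26 Å too short.

The other new bond shows a C9-C4 distance of 2.62 Å. The forecast of 2.50 Å for C9-C4 was 0.12 Å too short, which counts as a hit.

You can set these beside a C3-C5 distance of 1.52 Å at the product end of the path and a C9-C4 distance of 1.52 Å.

What remains is the look of the transition state, and here you need one definition: by bond order is meant the Wiberg bond order in the IAO basis, by charge the IAO charge, at B3LYP-D3(BJ)/def2-SVP. The two new bonds appear as C3-C5 with a bond order of 0.20 at the transition state and C9-C4 with a bond order of 0.15. The bonds of the partners stand as C3-N1 with a bond order of 1.37, C5-C4 with a bond order of 2.60 and N1-C9 with a bond order of 1.38. For the orbitals of the two partners, the gap from the HOMO of partner A to the LUMO of partner B at B3LYP-D3(BJ)/def2-SVP, 4.2 eV, is smaller than the gap from the HOMO of partner B to the LUMO of partner A at B3LYP-D3(BJ)/def2-SVP, 6.3 eV. Between the partners, partner A has given up 0.15 e of charge at the transition state, and partner B has taken up 0.15 e of charge at the transition state. In the motion across the saddle point, C3-C5 makes up 61% of the stretching of the two forming bonds in the imaginary mode, and C9-C4 makes up 39% of the stretching of the two forming bonds in the imaginary mode.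

Now ask how far each new bond has come. C3-C5 has covered 15% of the way to its product bond order at the transition state, and C9-C4 has covered 12% of the way to its product bond order. On average the two forming bonds stand at 14% of their change in bond order. At the transition state, C3-C5 and C9-C4 are about equally far along. The blind forecast that the transition state would be early holds: the saddle point is early.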